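Faced with `O1C/[C:1]([C@]2(C(=C[C@H](C)[C@H]([C@H]21)O)C(=O)OCC)O)=[CH:2]\[CH2:9]O.O=C1c2ccccc2C(=O)[N:4]1[O:7]>>[C@]12(O)/[C:1](=[CH:2]/[CH:9]O)CO[C@@H]2[C@@H]([C@H](C=C1C(OCC)=O)C)O.C1(c2c(C([N:4]1[OH:7])=O)cccc2)=O`, the forecaster thought of the hydroxyl-bearing carbon C9, whose hydrogen H9 the oxygen radical of the phthalimide oxyl should remove.

As drawn, the step is a hydrogen atom transfer to the phthalimide N-oxyl radical.

What has to be known before any barrier can be named? The forecaster reasoned that the adjacent double bond should spread the developing radical over an allyl system. The forecaster thought that lone pairs on the hydroxyl oxygen should stabilise it further, and that the C9-H9 bond should be unusually weak. It concluded that the step should be moderately exothermic.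

And the attacking oxygen? The forecaster judged O7 to be electrophilic because the two imide carbonyl groups should withdraw electron density. The forecaster expected some charge transfer toward the oxyl to lower the barrier. What might work against that? The forecaster expected the alignment of the breaking bond with the double bond to cost energy. It reasoned that a fairly stabilised nitroxyl-type radical should be only a modest abstractor. It also argued that contacts between the substrate and the imide carbonyls or the oxyl oxygen might weaken at the transition state, which would raise the barrier. The forecaster concluded with one figure for the barrier.

How should the transition state look? The forecaster expected it to be slightly early because the step should be exothermic. It expected C9-H9 to be stretched and H9-O7 to stay well above its final length. It reasoned that the early character should bring the two distances nearly equal.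

What can test all this? Only computed structures and energies can.

Both energies and geometries are those of a neural network potential, OrbMol v2. The potential stands in for ωB97M-V with def2-TZVPD. Electronic energies were corrected by a small network trained on related steps at the potential's target DFT level. Counting starts at the partners' complex, with gas-phase electronic energy.

What is the barrier, then? This step has a 29.2 kcal/mol barrier. The blind forecast of 11.0 kcal/mol for the barrier turned out 18.2 kcal/mol too low. The start is one located arrangement of the partners, in one conformer, which need not be the lowest.

And the balance between the two sides? The calculation puts it at a 3.8 kcal/mol reaction energy, from one end of the path to the other, the products lying together as one complex. At this level, and counted from complex to complex, the forecast of a moderately exothermic step did not hold.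

What do the bonds beside C9 look like across the three structures? For the one to C2, the optimised geometries give a C2-C9 separation of 1.50 Å at the path's reactant end, a C2-C9 distance of 1.47 Å in the transition state and a C2-C9 distance of 1.37 Å at the end of the path. The neighbouring double bond has C1-C2 measuring 1.32 Å at the reactant end, a C1-C2 distance of 1.33 Å at the saddle point and a C1-C2 distance of 1.38 Å at the path's product end. On the oxyl side, the bond between O7 and N4 shows N4-O7 of length 1.25 Å at the path's reactant end, an N4-O7 distance of 1.32 Å at the saddle point and an N4-O7 distance of 1.36 Å at the end of the path.

What of the breaking bond? The substrate has C9-H9 of length 1.09 Å at the start of the path, and the transition state has C9-H9 measuring 1.26 Å at the saddle. The forecast of 1.27 Å for C9-H9 turned out 0.01 Å too long.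

That leaves the forming bond. The product has H9-O7 of length 0.98 Å at the path's product end, and the transition state has an H9-O7 distance of 1.30 Å in the transition structure. The forecast of 1.26 Å for H9-O7 was 0.04 Å too short. Electronic energies hold no zero-point energy, and a hydrogen moves in this step. The drawing leaves out a hydrogen bond from the former H9 to a hydroxyl oxygen (one bond from C9), present at the end.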